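In `CC[C:7](C)=[N+:5]=[N-:4].O=[N+]([O-])[CH:3]=[CH2:6]>>CC[C@:7]1(C)[N:5]=[N:4][CH2:6][C@@H:3]1[N+](=O)[O-]` two bonds have to be made, C7-C3 and N4-C6, while C7-N5 drops to a single bond and C3-C6 drops to a single bond. The two reactants are the diazo compound `CC[C:7](C)=[N+:5]=[N-:4]` and the nitroalkene `[CH2:6]=[CH:3][N+](=O)[O-]`. In the diazo compound, C7 carries a methyl group and an ethyl group and is drawn doubly bonded to N5; N5 bears a formal positive charge, and N4, the terminal nitrogen, bears a formal negative charge. In the nitroalkene, C3 carries the nitro group and one hydrogen, and C6 is the methylene end of the double bond to C3. The chain of C7, N5 and N4 supplies three ring atoms, C3 and C6 supply two, and the product `CC[C@:7]1(C)[N:5]=[N:4][CH2:6][C@@H:3]1[N+](=O)[O-]` has a ring of five atoms. C7 joins C3, so the carbon with the methyl and ethyl groups stands beside the carbon with the nitro group, and N4 joins C6, so the ring methylene group stands beside a nitrogen. In the product C7 bears four different groups, namely methyl, ethyl, N5 and C3, and C3 bears hydrogen, the nitro group, C7 and C6; both are drawn as stereocentres. The two nitrogens are drawn with a double bond between them on both sides of the arrow, the formal charges on them are absent from the product, and the nitro group keeps its own. At the saddle point the reacting atoms form a ring of five atoms, with C7, N5, N4, C6 and C3 as its members.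

Each number in a solvent rests on single points at the gas-phase geometries, in electronic energy at B3LYP-D3(BJ)/def2-SVP, and is set against the gas phase; the barrier is counted from the complex of the two partners; up to 0.5 kcal/mol counts as about the same. The calculation finds for this step a barrier of 9.8 kcal/mol in the gas phase. In acetonitrile the conductor-like model lowers the barrier by 1.3 kcal/mol and SMD lowers it by 1.3 kcal/mol. In toluene the conductor-like model lowers the barrier by 0.7 kcal/mol and SMD lowers it by 0.5 kcal/mol: the second counts as about the same as in the gas phase. Acetonitrile leaves the barrier 0.6 kcal/mol below where toluene leaves it, both in the conductor-like model. The charges are IAO charges. The labelled atoms are C7, the carbon with the methyl and ethyl groups, the two nitrogens N5 and N4, C3, the carbon with the nitro group, and C6, the methylene end; at them C7-C3 forms, N4-C6 forms, C7-N5 drops to a single bond and C3-C6 drops to a single bond. Signs aside, the labelled atoms bear about as much charge at the transition state as at the reactant end of the path. Of every 100 steps computed alike whose labelled atoms bear about as much charge, signs aside, at the transition state, acetonitrile in the conductor-like model lowers the barrier in 48, leaves it about the same in 35 and raises it in 17: this step is one of the 48 with the lower barrier; in SMD acetonitrile lowers this step's barrier.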